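On the page, both reactions look alike at the alkyne end. The alkyne `C[C:4]#[C:1]C#N` carries a cyano group on C1 and a methyl group on C4. One diene, `[CH2:5]=[CH:6]/[CH:9]=[CH:8]/OC(C)=O`, has an unsubstituted methylene end at C5 and an acetoxy group, joined through its oxygen, on C8. The other diene, `C=C/C=C/C`, is the same chain with a methyl group in that place. The acetoxy member is drawn as `CC(=O)O/[CH:8]=[CH:9]/[CH:6]=[CH2:5].C[C:4]#[C:1]C#N>>CC(=O)O[C@@H:8]1[CH:9]=[CH:6][CH2:5][C:1](C#N)=[C:4]1C`. C5-C1 forms, C8-C4 forms, and a six-membered ring closes. Along the diene, C6-C9 rises to a double bond, while C5-C6 and C9-C8 each drop to a single bond, and in the alkyne, C1-C4 drops from a triple to a double bond. The group that varies sits directly on C8, an atom that gains a bond.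

The forecaster reasoned that the diene would supply the electrons to a strongly electron-poor alkyne. It reasoned that anything making the diene richer should bring the barrier down. The forecaster judged a methyl group to be a weak donor. The forecaster argued that the oxygen on C8 would feed its lone pair into the diene and raise the occupied frontier orbital further than a methyl group would. The forecaster expected the acyl group to drain part of that lone pair. Two penalties were expected for the acetoxy group: lost conjugation of the oxygen as C8 would pyramidalize, and closer contact with the methyl on C4. The forecaster judged the donor effect to outweigh both by a modest margin. The forecaster concluded that the acetoxy member should have the lower barrier and guessed a figure for the gap.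

Unless something else is named, an energy here is an electronic energy at ωB97M-V/def2-TZVP on geometries from B3LYP-D3(BJ)/def2-SVP in the gas phase and a barrier is counted from the separated molecules. The blind forecast that the acetoxy member would have the lower barrier holds: the barrier in electronic energy above the separated molecules at ωB97M-V/def2-TZVP//B3LYP-D3(BJ)/def2-SVP in the gas phase for the methyl member, 23.6 kcal/mol, is higher than that for the acetoxy member, 21.2 kcal/mol. On the size of that gap, the blind forecast of 1.5 kcal/mol for the gap by which the acetoxy member would lie below the other, both barriers taken in electronic energy above the separated molecules at ωB97M-V/def2-TZVP//B3LYP-D3(BJ)/def2-SVP in the gas phase, came out 0.9 kcal/mol too small, which counts as a hit. With the group on C8 as the one difference between the two, the barrier in electronic energy above the separated molecules at ωB97M-V/def2-TZVP//B3LYP-D3(BJ)/def2-SVP in the gas phase of the acetoxy member lies 2.4 kcal/mol below that of the methyl member.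

Now to the transition states, where the reacting atoms form a ring of six atoms in each member. The bond to ask about is C8-C4, at the carbon with the changed group, and then C5-C1 at the other end of the diene. C5-C1 at the transition state of the acetoxy member, 2.29 Å, and C8-C4, 2.30 Å, are about the same. Next to that, C5-C1 at the transition state of the methyl member, 2.31 Å, and C8-C4, 2.32 Å, are about the same. By bond order is meant the Wiberg bond order in the IAO basis, at B3LYP-D3(BJ)/def2-SVP. On that measure, C8-C4 and C5-C1 are about equally far along at the transition state of the acetoxy member, and at the transition state of the methyl member, C8-C4 and C5-C1 are about equally far along. Sizing up the pair as a whole, the two members are about the same in the C5-C1 distance, the C8-C4 distance, the mean share of their change in bond order that the two forming bonds have made and the synchronicity, all at the transition state. Along the path, the transition state is early in both members. Each reaction ends at its ring product, and there the reaction energy in electronic energy between the separate, relaxed molecules of the two sides at ωB97M-V/def2-TZVP//B3LYP-D3(BJ)/def2-SVP in the gas phase for the acetoxy member, -63.1 kcal/mol, is lower than that for the methyl member, -62.0 kcal/mol. A second pair of barriers comes from the method that supplied the geometries: the barrier in electronic energy above the separated molecules at B3LYP-D3(BJ)/def2-SVP in the gas phase for the methyl member, 18.7 kcal/mol, is higher than that for the acetoxy member, 15.9 kcal/mol.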